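How far can the structures alone take someone on this step, and where does the calculation then land?

The forecaster could see the drawn molecules, the bonds that change, the level and the medium, and it could see no number of the calculation. Here is the reaction as drawn: `CNC(=O)[C@H]1C[C@H:6]2[CH:1]=[CH:3][C@@H:2]1[C:9](=O)[O:7]2>>O=[C:9]=[O:7].CNC(=O)[C@H]1C[CH:6]=[CH:1][CH:3]=[CH:2]1`. As drawn, from left to right, this step is a retro-Diels-Alder loss of carbon dioxide from the bicyclic adduct of a 2-pyrone and an alkene.

Read the drawing slowly. The cyclic part is a six-membered carbon ring, bridged across by a lactone unit. The bridge joins C2 to C6 through C9 and O7, where C9 also carries the carbonyl oxygen. The ring holds the C1-C3 double bond, and an amide group is attached to the ring carbon next to C2. The two bonds that break are C2-C9 and C6-O7, and the bridge leaves as carbon dioxide. On the product side, C1-C6 and C2-C3 rise to double bonds, C3-C1 drops to a single bond, and O7-C9 rises to a double bond.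

The forecaster reasoned that breaking C6-O7 would leave C6 stabilised by the neighbouring C1-C3 double bond. It judged C6-O7 to be the weaker bond, and it expected that bond to stretch further at the transition state. The forecaster thought that C2-C9 would stay more intact because C9 had to rehybridize toward linear. From these arguments it guessed a definite length for each bond. The forecaster reasoned that the barrier would come from cleaving two sigma bonds before the new pi bonds had developed, and it put a figure on that barrier. The forecaster argued that the stable linear product and the conjugated diene would keep the transition state from lying late. It concluded that the transition state would be central on the path.

Now the calculation takes over. What follows is electronic energy at ωB97M-V/def2-TZVP on geometries from B3LYP-D3(BJ)/def2-SVP in the gas phase, with each barrier counted from the minimum at the reactant end of the path, wherever nothing else is named.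

For the height of the climb, the calculation finds a 37.3 kcal/mol barrier above the minimum at the reactant end of the path, in electronic energy at ωB97M-V/def2-TZVP//B3LYP-D3(BJ)/def2-SVP in the gas phase. The blind forecast of 35.0 kcal/mol for the barrier in electronic energy above the minimum at the reactant end of the path at ωB97M-V/def2-TZVP//B3LYP-D3(BJ)/def2-SVP in the gas phase proved 2.3 kcal/mol too low.

Next come the two breaking bonds, one at a time. The carbon-carbon bond starts from a C2-C9 distance of 1.53 Å at the reactant end of the path and reaches a C2-C9 distance of 1.78 Å at the transition state. The forecast of 2.15 Å for C2-C9 proved 0.37 Å too long.

The carbon-oxygen bond starts from a C6-O7 distance of 1.46 Å at the reactant end of the path and reaches a C6-O7 distance of 2.22 Å at the transition state. The forecast of 2.35 Å for C6-O7 proved 0.13 Å too long, which counts as a hit.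

Lengths give one view of the saddle point, and electron counts give another. By bond order is meant the Wiberg bond order in the IAO basis, by charge the IAO charge, at B3LYP-D3(BJ)/def2-SVP. Around the ring the optimised structure has a C1-C6 bond order of 1.42 at the transition state, a C2-C3 bond order of 1.25 and a C3-C1 bond order of 1.46. The departing unit has an O7-C9 bond order of 1.52, and O7 carries a charge of -0.34 e on O7 at the reactant end of the path, then a charge of -0.45 e on O7 at the transition state.

Along the path the bonds change in one stage. The two breaking bonds carry a C2-C9 bond order of 0.60 at the transition state and a C6-O7 bond order of 0.25. How far has each come? C2-C9 has made 36% of its change in bond order, and C6-O7 has made 72% of its change in bond order. On average the two breaking bonds stand at 54% of their change in bond order. The blind forecast that the transition state would be central holds: this is a central transition state.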